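Before trusting any number, read what is drawn. In `CCC(=O)[N:3]=[S@:4](C)[C:5](C)(C)[CH3:2]` the sulfur S4 carries a methyl group and a tert-butyl group, whose quaternary carbon is C5, and S4 is doubly bonded to N3, which bears a propanoyl group. C2 is one of the three methyl carbons on C5, and H2 is one of the hydrogens on C2. The change to be examined is `CCC(=O)[N:3]=[S@:4](C)[C:5](C)(C)[CH3:2]>>CCC(=O)[NH:3][S:4]C.C[C:5](C)=[CH2:2]`

The step drawn here, read from left to right, is a syn elimination of a sulfilimine over five centres, the nitrogen taking the beta hydrogen, giving an alkene and a sulfenamide.

Which bonds have to change? H2-C2 breaks and C5-S4 breaks, H2-N3 forms, N3-S4 drops to a single bond, and C2-C5 rises to a double bond. Two things remain open. How high is the saddle point that carries these changes, and how far does that height differ from one level to another? And which sign does the reaction energy have at each level?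

A sceptic also has to know where the geometries come from. The saddle point and the minima on both sides were optimised at B3LYP-D3(BJ)/def2-SVP, and the other two levels here are single points on those geometries.

Unless something else is named, an energy here is an electronic energy at B3LYP-D3(BJ)/def2-SVP in the gas phase and a barrier is counted from the reactant at its lowest located minimum.

What does the geometry's own level give for the climb? The calculation finds a barrier of 20.6 kcal/mol above the reactant at its lowest located minimum, in electronic energy at B3LYP-D3(BJ)/def2-SVP in the gas phase. And what separates the two sides of the reaction? For the balance of the step there is a reaction energy that comes to -3.2 kcal/mol between the separate, relaxed molecules of the two sides, in electronic energy at B3LYP-D3(BJ)/def2-SVP in the gas phase.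

Does a second level return the same figures? The next level to ask is M06-2X/def2-TZVP. On those geometries the step shows a barrier of 31.0 kcal/mol above the reactant at its lowest located minimum, in electronic energy at M06-2X/def2-TZVP//B3LYP-D3(BJ)/def2-SVP in the gas phase. For the two sides, this calculation has a reaction energy that comes to -0.7 kcal/mol between the separate, relaxed molecules of the two sides, in electronic energy at M06-2X/def2-TZVP//B3LYP-D3(BJ)/def2-SVP in the gas phase. How large is the gap between this barrier and the first one? From B3LYP-D3(BJ)/def2-SVP to M06-2X/def2-TZVP//B3LYP-D3(BJ)/def2-SVP the barrier, counted from the reactant at its lowest located minimum, rises by 10.4 kcal/mol; both barriers are in electronic energy in the gas phase.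

One further level remains to be questioned, PBE0-D3(BJ)/def2-TZVP. Computed on the same geometries, the step shows a barrier of 27.7 kcal/mol above the reactant at its lowest located minimum, in electronic energy at PBE0-D3(BJ)/def2-TZVP//B3LYP-D3(BJ)/def2-SVP in the gas phase. The balance of the step stands at a reaction energy that comes to 3.9 kcal/mol between the separate, relaxed molecules of the two sides, in electronic energy at PBE0-D3(BJ)/def2-TZVP//B3LYP-D3(BJ)/def2-SVP in the gas phase. What, then, separates this barrier from the one at the geometry's own level? From B3LYP-D3(BJ)/def2-SVP to PBE0-D3(BJ)/def2-TZVP//B3LYP-D3(BJ)/def2-SVP the barrier, counted from the reactant at its lowest located minimum, rises by 7.1 kcal/mol; both barriers are in electronic energy in the gas phase.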